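Let us look at what we have drawn on the board: `c1(-c2c(/[CH:1]=[CH:5]/[C:9](=O)c3cccs3)cn(-c3ccccc3)n2)ccc(F)cc1.O=C(C[S-:3])OC>>c1cc(ccc1F)-c1c(cn(n1)-c1ccccc1)[C@@H:1](/[CH:5]=[C:9](\[O-])c1sccc1)[S:3]CC(OC)=O`. On the left stands the substrate, in which C9 carries the carbonyl oxygen and a thiophene ring, C5 and C1 share a double bond, and C1 carries a pyrazole ring with a phenyl group and a fluorophenyl group. Beside it stands the thioglycolate thiolate, with its negative charge on S3 and a methylene group joining S3 to the ester group. On the right, S3 is bonded to C1 and the negative charge sits on the oxygen at C9. C1-S3 forms, C5-C1 and the carbonyl bond at C9 drop to single bonds, and C9-C5 becomes double.

This is a conjugate addition of a thiolate to an unsaturated carbonyl compound.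

Let us follow a forecaster through this step. The forecaster was shown the structures, the changing bonds, the method and what was asked, but no number. The forecaster reasoned that a thiolate in the gas phase should be a strong nucleophile, and that this should favour a low barrier. It also thought that much of the attraction between the partners would be banked by electrostatics at the outset. The forecaster argued that the pyrazole ring would donate electron density into the enone, and that the thiophene ring would weaken the carbonyl as an acceptor. It expected a well delocalised enolate and a fairly weak new carbon-sulfur bond. The forecaster judged that the step should be close to thermoneutral. The forecaster concluded that a real barrier should remain. The forecaster pictured a large, diffuse sulfur at a fairly early to central transition state, and it expected the new bond to stay well beyond a normal single bond there.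

The source of energies and coordinates is a neural network potential, OrbMol v2. The potential stands in for ωB97M-V with def2-TZVPD. A small network trained on similar steps at the potential's target DFT level corrected geometries and energies alike. Barriers count from the complex of the two partners, as gas-phase electronic energy.

How high is the climb? The calculation arrives at an activation barrier of 1.0 kcal/mol. The blind guess of 7.0 kcal/mol for the barrier came out 6.0 kcal/mol too high. Then comes a reaction energy of -2.6 kcal/mol between the path's two minima. The start is one located arrangement of the partners, in one conformer, which need not be the lowest.

Now we turn to the bonds. The charges and the Wiberg bond orders stem from GFN2-xTB. At the transition state we find a C1-S3 bond order of 0.36 at the saddle point, a C5-C1 bond order of 1.45 and a C9-C5 bond order of 1.23. The thioglycolate thiolate has given up electron density at the saddle point, and the substrate has taken up electron density at the saddle point.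

What remains is the length of the new bond. We set C1-S3 measuring 1.92 Å at the product end of the path beside a C1-S3 separation of 2.42 Å in the transition state. The forecast of 2.45 Å for C1-S3 turned out 0.03 Å too long. One barrier of the step, forward or back, is near the method's error. The saddle point lies below the separated partners.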